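The question is how high the barrier of this step is, and which kind of energy and which starting point that height depends on. The reaction as drawn is `C/[N+:4]([CH2-:7])=[CH:3]/C#N.CC(=O)N[CH:9]=[CH2:8]>>CC(=O)N[C@H:9]1[C@H:3](C#N)[N:4](C)[CH2:7][CH2:8]1`. In the first partner, C3 carries the cyano group and is double-bonded to N4, which has a formal positive charge and carries a methyl group. C7 is a methylene end with a formal negative charge, bonded to N4. In the second partner, C9 carries the nitrogen of the acetyl amide group, and C8 is the terminal methylene. The new bonds are C3-C9 and C7-C8, and they close a five-membered ring that holds N4. C9-C8 and C3-N4 each drop to a single bond. As drawn, from left to right, this step is a 1,3-dipolar cycloaddition of an azomethine ylide to an alkene. The saddle point of this step has the endo shape.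

How high does that saddle point stand, what becomes of its height from one kind of energy to the next, and from which minimum or pair of molecules is it measured? As the convention for what comes next, the level is ωB97M-V/def2-TZVP//B3LYP-D3(BJ)/def2-SVP in the gas phase and the energies are given in electronic energy, unless something else is named; a barrier is counted from the separated molecules. The step has a barrier of 4.1 kcal/mol in electronic energy above the separated molecules at ωB97M-V/def2-TZVP//B3LYP-D3(BJ)/def2-SVP in the gas phase.

Now the kinds of energy, one at a time. With zero-point energy the step has a barrier of 6.5 kcal/mol in electronic energy with zero-point energy above the separated molecules at ωB97M-V/def2-TZVP//B3LYP-D3(BJ)/def2-SVP in the gas phase. In enthalpy it has a barrier of 5.5 kcal/mol in enthalpy above the separated molecules at ωB97M-V/def2-TZVP//B3LYP-D3(BJ)/def2-SVP in the gas phase. In free energy it has a barrier of 20.9 kcal/mol in free energy (harmonic, 1 atm) above the separated molecules at ωB97M-V/def2-TZVP//B3LYP-D3(BJ)/def2-SVP in the gas phase. With the low modes treated after Grimme, the step has a barrier of 20.7 kcal/mol in free energy (low modes after Grimme, 1 atm) above the separated molecules at ωB97M-V/def2-TZVP//B3LYP-D3(BJ)/def2-SVP in the gas phase.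

The standard state of a dissolved species is the reference concentration at which its free energy is quoted, in place of a reference pressure. On the molar standard state the harmonic treatment gives a barrier of 19.0 kcal/mol in free energy (harmonic, 1 M) above the separated molecules at ωB97M-V/def2-TZVP//B3LYP-D3(BJ)/def2-SVP in the gas phase. The treatment of the low modes on that standard state gives a barrier of 18.8 kcal/mol in free energy (low modes after Grimme, 1 M) above the separated molecules at ωB97M-V/def2-TZVP//B3LYP-D3(BJ)/def2-SVP in the gas phase.

From where is the climb counted? The two partners also form a complex, and this complex is a starting point of its own. From there the step has a barrier of 13.7 kcal/mol in electronic energy above the complex of the two partners at ωB97M-V/def2-TZVP//B3LYP-D3(BJ)/def2-SVP in the gas phase. The free-energy counterpart is a barrier of 15.9 kcal/mol in free energy (harmonic, 1 atm) above the complex of the two partners at ωB97M-V/def2-TZVP//B3LYP-D3(BJ)/def2-SVP in the gas phase. How far apart do the two zeros lie? Counted from the complex of the two partners the barrier in electronic energy at B3LYP-D3(BJ)/def2-SVP in the gas phase is 12.0 kcal/mol higher than counted from the separated molecules. Keep basis-set superposition in mind: with a double-zeta basis, partners that sit close use each other's basis functions, so the complex and the saddle point both come out a few kcal/mol too low relative to the separated molecules.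

Where does the step lead? The step has a -52.2 kcal/mol reaction energy in electronic energy between the minima at the two ends of the path at ωB97M-V/def2-TZVP//B3LYP-D3(BJ)/def2-SVP in the gas phase. The path shows a -41.8 kcal/mol reaction energy in electronic energy between the minima at the two ends of the path at B3LYP-D3(BJ)/def2-SVP in the gas phase.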